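In `C[C:12]1=[CH:5][CH2:8][CH2:10][CH:1]=[C:7]1C=O.Cl[C:13]#[CH:6]>>C[c:12]1[cH:5][cH:8][cH:10][cH:1][c:7]1C=O.Cl[CH:13]=[CH2:6]`, the bonds to be made are H8-C6 and H10-C13, and the bonds to be broken are H8-C8 and C10-H10. As drawn, from left to right, this step is a transfer of two hydrogens from a cyclohexadiene to an alkyne, drawn as one step. The cyclohexadiene is a six-membered carbon ring drawn with two double bonds, C12-C5 and C1-C7. C12 carries a methyl group, C7 carries an aldehyde group, and these two atoms are bonded to each other. C5 and C1 each bear one hydrogen. C8 and C10 are the two neighbouring methylene carbons of the ring, with H8 one of the two hydrogens on C8 and H10 one of the two on C10. The alkyne is chloroacetylene, with C6-C13 drawn as a triple bond: C13 bears the chlorine and C6 bears one hydrogen. The new ring is a benzene ring, in which C8 and C10 each bear one hydrogen and C8-C10 gains double-bond character. The new alkene is vinyl chloride, with C6-C13 a double bond, the former H10 on C13 and the former H8 on C6. On geometries from B3LYP-D3(BJ)/def2-SVP throughout: electronic energies in the gas phase, with barriers from the separated molecules. This step's barrier is 34.7 kcal/mol at M06-2X/def2-TZVP and 34.6 kcal/mol at ωB97M-V/def2-TZVP: it moves by -0.1 kcal/mol. The median move among 46 steps of its class computed alike is 0.0 kcal/mol; eight of ten are found in the span from -0.4 kcal/mol to +0.6 kcal/mol: this step lies inside that span. The class's median move is small, 0.0 kcal/mol, so it is the allowance that counts; take the barrier at M06-2X/def2-TZVP of a next step computed alike and add the median of its class; the barrier at ωB97M-V/def2-TZVP should lie within 0.6 kcal/mol of that: for eight of ten or more of the counted steps the allowance was enough. This step's own two misses: 0.1 kcal/mol with nothing added, 0.1 kcal/mol with the median added (34.7 kcal/mol against 34.6 kcal/mol); the second is within the allowance. The 46 steps counted do not include this step.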